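`FC(F)(F)/[CH:6]=[CH:4]/[O:3][CH2:2][C:5]#[CH:1]>>FC(F)(F)[C@H:6]([CH:1]=[C:5]=[CH2:2])[CH:4]=[O:3]`

`COc1ccc(/[CH:6]=[CH:4]/[O:3][CH2:2][C:5]#[CH:1])cc1>>COc1ccc([C@H:6]([CH:1]=[C:5]=[CH2:2])[CH:4]=[O:3])cc1`

Each of the two reactions drawn here, read from left to right, is a propargyl Claisen-type [3,3]-sigmatropic rearrangement to an allene.

Single change between the two structures: the group on C6, which is trifluoromethyl in the trifluoromethyl member and 4-methoxyphenyl in the 4-methoxyphenyl member. Each reactant is a propargyl vinyl ether. O3 links C4 of the vinyl unit to the methylene carbon C2, C2 carries C5, and C5 is triple-bonded to the terminal carbon C1, which has its hydrogen. C4 is double-bonded to C6.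

Bond changes, the same for both members: C6-C1 forms and O3-C2 breaks. Alongside these, C4-O3 rises to a double bond, C2-C5 rises to a double bond, C6-C4 drops to a single bond and C5-C1 drops to a double bond. In the transition state the reacting atoms C6, C4, O3, C2, C5 and C1 form a ring of six atoms.

Where the changed group sits: directly on C6, an atom that gains a bond. In the trifluoromethyl member, C6 carries a carbon with three fluorines; in the 4-methoxyphenyl member, it carries a benzene ring with the methoxy group para to C6.

Products: C4 is now an aldehyde carbon, C6 is a stereocentre carrying hydrogen, the group, C4 and C1, and C1, C5 and C2 make up an allene with C2 as its methylene end.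

The geometries come from B3LYP-D3(BJ)/def2-SVP for both kinds of energy, the harmonic frequencies from the same level; every barrier below is computed at B3LYP-D3(BJ)/def2-SVP in the gas phase; for either member a barrier is the height above the reactant at its lowest located minimum; no lower barrier is named where the two lie within 1.0 kcal/mol; the free energies are for 298.15 K, each molecule taken as an ideal gas at 1 atm.

In electronic energy the calculation gives 28.1 kcal/mol for the trifluoromethyl member and 26.2 kcal/mol for the 4-methoxyphenyl member; the gap is 1.9 kcal/mol, and the lower barrier is the 4-methoxyphenyl member's.

In free energy one finds a barrier of 27.0 kcal/mol for the trifluoromethyl member and of 25.5 kcal/mol for the 4-methoxyphenyl member; between the two lies a gap of 1.5 kcal/mol, the 4-methoxyphenyl member being the lower.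

With the change of the kind of energy the trifluoromethyl member's barrier moves by -1.1 kcal/mol and the 4-methoxyphenyl member's by -0.7 kcal/mol; the gap between the two, counted as the 4-methoxyphenyl member's barrier less the trifluoromethyl member's, changes from -1.9 kcal/mol to -1.5 kcal/mol, by 0.4 kcal/mol.

Taking the counted pairs of the class together, 79 pairs of 54 reactions, by size, the median move is 1.0 kcal/mol for a barrier and 0.5 kcal/mol for a gap, and eight gaps of ten move by 1.0 kcal/mol or less; where the gap is called in electronic energy, in 64 pairs, the order holds in free energy in 62, turns in none and is too close to call in 2; the count holds this pair too.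

If a further pair of this class is in question, the estimate of the gap in free energy is the gap in electronic energy, to within 1.0 kcal/mol in eight cases of ten; the barriers themselves move at least twice as far: 1.0 kcal/mol in the median against 0.5 kcal/mol; the 1.0 kcal/mol comes from the spread of the gaps' moves and holds nothing of the error of the harmonic treatment.

The gap of this pair moves by 0.4 kcal/mol, which lies within the 1.0 kcal/mol of eight in ten; the order of the two holds, with the 4-methoxyphenyl member the lower in electronic energy as in free energy.

How often such an estimate holds was counted on some computed cases of the class; for further cases it may hold less often.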